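Let us write the step on the board: `c1cncc(C[S:7][O:3][CH2:2][C:5]#[CH:9])c1>>c1cncc(C[S@:7]([CH:9]=[C:5]=[CH2:2])=[O:3])c1`. On the left, S7 carries the pyridylmethyl group and is bonded to O3. O3 is bonded to the methylene carbon C2, and C2 sits next to the alkyne carbon C5, which is triple-bonded to the terminal C9. On the right, S7 still carries the pyridylmethyl group, O3 is a sulfoxide oxygen, and C9, C5 and C2 make up an allene with C9 bonded to S7. As drawn, C9-S7 forms, C2-O3 breaks, and O3-S7 rises to a double bond. The reacting atoms S7, O3, C2, C5 and C9 form a ring of five atoms at the transition state.

The step drawn here, read from left to right, is a [2,3]-sigmatropic rearrangement of a propargylic sulfenate to an allenyl sulfoxide.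

From the structures alone, one would expect a weak sulfur-oxygen single bond to give way to the sulfur-oxygen double bond of a sulfoxide. The forecaster reasoned that this should make the step clearly exothermic and that the transition state should sit early. The forecaster assumed that the pyridylmethyl group would be a spectator, and it expected a barrier near that of a simple alkyl propargyl sulfenate. It guessed a definite value for that barrier. The forecaster reasoned that the carbon-oxygen bond would be the weak, polarized link, so it expected that bond to change before the sulfur-carbon bond. It expected no intermediate, and it pictured a single smooth stage through one saddle.

Now we turn to the calculation. Throughout, energies are given in electronic energy at B3LYP-D3(BJ)/def2-SVP in the gas phase, unless something else is named, and a barrier is counted from the minimum at the reactant end of the path. Likewise, bond orders are Wiberg bond orders in the IAO basis and charges are IAO charges.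

Let us watch S7, C9 and C2 as we walk from the reactant end. At 25% of the stretch of the path in which the bonds change the electronic energy at B3LYP-D3(BJ)/def2-SVP in the gas phase is 16.7 kcal/mol above the minimum at the reactant end of the path, with C9-S7 at 2.52 Å (bond order 0.19), C2-O3 at 1.56 Å (0.80).

Where does the transition state lie? The transition state lies at 42% of the stretch of the path in which the bonds change. On its character, the blind forecast that the transition state would be early does not hold: judged by how far the bond changes have come at the transition state, 46% on average (under 40% early, over 60% late), the transition state is central; the per cent of the stretch says where it lies on the way, which is another measure.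

How high is the saddle? The calculation gives a 23.5 kcal/mol barrier in electronic energy above the minimum at the reactant end of the path at ωB97M-V/def2-TZVP//B3LYP-D3(BJ)/def2-SVP in the gas phase. The path's own profile has a 21.0 kcal/mol barrier in electronic energy above the minimum at the reactant end of the path at B3LYP-D3(BJ)/def2-SVP in the gas phase. The blind forecast of 21.0 kcal/mol for the barrier in electronic energy above the minimum at the reactant end of the path at B3LYP-D3(BJ)/def2-SVP in the gas phase is exactly the calculated value and counts as a hit.

Do C2-O3 and C9-S7 change together or one after the other? The blind forecast that C2-O3 would change before C9-S7 along the path stays open: the calculation does not settle it. C2-O3 and C9-S7 are about equally far along at the transition state. Taking each bond on its own, C2-O3 is half changed at 44% of the stretch of the path in which the bonds change, and C9-S7 is half changed at 47% of that stretch. The blind forecast that the path would run in one stage holds: along the path the bonds change in one stage.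

We turn again to S7, C9 and C2, on the far side of the saddle. At 97% of the stretch of the path in which the bonds change the electronic energy at B3LYP-D3(BJ)/def2-SVP in the gas phase is 6.9 kcal/mol above the minimum at the reactant end of the path, with C9-S7 at 1.87 Å (bond order 0.78), C2-O3 at 2.72 Å (0.05). The point at 97% of that stretch is not the path's end: its energy stands 6.0 kcal/mol above the minimum at the product end of the path. The calculation finds a reaction energy in electronic energy between the minima at the two ends of the path at B3LYP-D3(BJ)/def2-SVP in the gas phase that comes to 0.9 kcal/mol. The def2-SVP basis is too small for the bonds of oxidised sulfur. On the same geometries the more reliable ωB97M-V/def2-TZVP gives this step a reaction energy of -5.7 kcal/mol. In electronic energy the step is therefore downhill, not uphill.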